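The bonds that form and break are read off this drawing: `[Pd:6]([Cl:4])([CH2:5][CH2:3]c1c2C(=O)C=CC(=O)c2c(cc1C)OC(=O)C)<-[P:2](c1ccccc1)(C)C>>[PdH:6]<-1(<-[P:2](c2ccccc2)(C)C)(<-[CH:3](c2c(C)cc(OC(=O)C)c3C(=O)C=CC(c32)=O)=[CH2:5]1)[Cl:4]` By the drawing, Pd6-H3 forms, and C3-H3 breaks; C3 joins Pd6 as part of the bound alkene.

The step is the loss of a beta hydrogen from a palladium alkyl to the metal. At the start Pd6 holds dimethylphenylphosphine and chloride. The remaining ligand is a two-carbon chain: C5 is attached to Pd6, and C3 carries H3 and an aryl group. That aryl group is a naphthoquinone, with two carbonyl groups and a carbon-carbon double bond in its quinone ring. Its benzene ring also bears a methyl group, beside the carbon attached to C3, and an acetoxy group. In the end structure, the same chain appears as an alkene held side-on by Pd6, while H3 sits on the metal as a hydride beside the phosphine and the chloride. Behind structures and energies stands a neural network potential, OrbMol v2.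

The drawing leaves several matters open. Is H3 already in touch with the metal before the step begins? At the start H3 and C3 are held by Pd6 in an agostic contact that is not drawn. Which ligands face each other across the metal? On Pd6, C5 lies opposite P2 at the start and the former H3 opposite Cl4 at the end; forms with the ligands rearranged were not computed.

The shape can now be followed through the three points. How far does H3 travel from C3, and how does the metal stand toward that carbon? At the outset C3-H3 is 1.20 Å, at the top 1.63 Å, and at the outset Pd6-C3 is 2.31 Å, at the top 2.26 Å. Where is H3 once the top is reached? Pd6-H3 passes from 1.57 Å at the top to 1.53 Å at the finish. What happens along the chain that becomes the alkene? At the top Pd6-C5 is 2.12 Å; it is 2.01 Å at the outset and 2.33 Å at the finish, and C5-C3 runs from 1.49 Å at the outset to 1.40 Å at the top and to 1.36 Å at the finish. Do the phosphine and the chloride take part in the motion? At the top Pd6-P2 stands at 2.30 Å; it is 2.36 Å at the outset and 2.23 Å at the finish, and Pd6-Cl4 is 2.32 Å at the outset, 2.37 Å at the top and 2.41 Å at the finish.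

The energies complete the picture. OrbMol v2 approximates ωB97M-V/def2-TZVPD, and a small network trained at that level on like steps corrected its electronic energies. Zero-point energy is missing from the electronic energies, and a hydrogen moves in this step. Counting starts at the starting minimum, in gas-phase electronic energy. The forward path has a barrier of 1.4 kcal/mol. The barrier comes from one starting conformer. The second minimum sits 4.7 kcal/mol below the first. In one direction, forward or back, the barrier is near the error of the method.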